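As drawn, `Cc1ccc[n:2]c1.C1CC1[CH2:7][Br:9]>>Cc1ccc[n+:2]([CH2:7]C2CC2)c1.[Br-:9]` sets a ring nitrogen, N2, against a methylene carbon, C7. N2 in `Cc1ccc[n:2]c1` carries no substituent of its own, and one ring carbon separates it from the carbon that bears the methyl group. C7 in `[Br:9][CH2:7]C1CC1` carries two hydrogens, the cyclopropyl group and Br9. The drawing asks for one bond to form, N2-C7, and one to break, C7-Br9. In `Cc1ccc[n+:2]([CH2:7]C2CC2)c1` the nitrogen N2 bears C7 and a formal positive charge, and Br9 stands alone as `[Br-]`. The step drawn here, read from left to right, is a Menshutkin-type alkylation of an azine at nitrogen by an alkyl halide.

From these structures alone, the forecaster pictured N2 attacking C7 from the back side and displacing bromide in a single concerted substitution. It reasoned that one saddle point with no intermediate on either side would give a path in one stage. The forecaster reasoned that the medium would stabilize the developing charges but that the transition state would still carry considerable charge separation. That point should then lie somewhat past the midpoint of the path. The forecaster concluded that C7-Br9 would change before N2-C7 and that the transition state would be late. The forecaster judged the height of the barrier from a primary alkyl bromide attacked by a moderately nucleophilic nitrogen in a polar medium.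

Some conventions are needed for the numbers that answer these points. The level is B3LYP-D3(BJ)/ma-def2-SVP (with p functions on hydrogen) in a conductor-like polarizable continuum model of acetonitrile and the energies are given in electronic energy, unless something else is named; a barrier is counted from the complex of the two partners; the geometries were optimised in that medium too. By bond order is meant the Wiberg bond order in the IAO basis, by charge the IAO charge.

The bonds to follow are N2-C7 and C7-Br9. In the calculation, 1% into the stretch of the path in which the bonds change, the electronic energy at B3LYP-D3(BJ)/ma-def2-SVP (with p functions on hydrogen) in a conductor-like polarizable continuum model of acetonitrile stands at 6.5 kcal/mol above the complex of the two partners; N2-C7 is 2.79 Å long (bond order 0.03), C7-Br9 is 2.10 Å long (0.86).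

Where does the transition state lie? The transition state comes at 40% of the stretch of the path in which the bonds change. On its position by bond order, the blind forecast that the transition state would be late does not hold: the two forming and breaking bonds have made 38% of their change in bond order at the transition state, on average: by that measure (under 40% early, over 60% late) it is early; where it lies on the way, in per cent of the stretch, is another measure.

How high does that saddle point stand? The calculation gives a barrier in electronic energy above the complex of the two partners at ωB97M-V/def2-TZVP//B3LYP-D3(BJ)/ma-def2-SVP (with p functions on hydrogen) in a conductor-like polarizable continuum model of acetonitrile that comes to 18.4 kcal/mol. Right beside it stands a barrier in electronic energy above the complex of the two partners at B3LYP-D3(BJ)/ma-def2-SVP (with p functions on hydrogen) in a conductor-like polarizable continuum model of acetonitrile that comes to 13.2 kcal/mol. As for the height, the blind forecast of 22.0 kcal/mol for the barrier in electronic energy above the complex of the two partners at B3LYP-D3(BJ)/ma-def2-SVP (with p functions on hydrogen) in a conductor-like polarizable continuum model of acetonitrile lies 8.8 kcal/mol over the calculated value.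

The blind forecast that the path would run in one stage holds: the path runs in one stage. Concerning the sequence of the two bonds, the forecast that C7-Br9 would change before N2-C7 along the path has the numbers leaning for it: the bond orders put C7-Br9 ahead, though its lead is not wide enough on every measure for a firm call.

N2-C7 and C7-Br9 come up again on the product side of the transition state. Along the computed path, 73% into the stretch of the path in which the bonds change, the electronic energy at B3LYP-D3(BJ)/ma-def2-SVP (with p functions on hydrogen) in a conductor-like polarizable continuum model of acetonitrile stands at 4.8 kcal/mol above the complex of the two partners; N2-C7 is 1.95 Å long (bond order 0.59), C7-Br9 is 2.93 Å long (0.10).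

At 73% of that stretch the path is not yet at its end: the energy there lies 28.7 kcal/mol above the minimum at the product end of the path. The step has a reaction energy of -23.9 kcal/mol in electronic energy between the minima at the two ends of the path at B3LYP-D3(BJ)/ma-def2-SVP (with p functions on hydrogen) in a conductor-like polarizable continuum model of acetonitrile.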